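`C/[CH:1]=[CH:6]/[CH:7]=[CH2:2].C[C:8]#[C:4]C#N>>C[C@@H:1]1[CH:6]=[CH:7][CH2:2][C:8](C)=[C:4]1C#N`

`F/[CH:1]=[CH:6]/[CH:7]=[CH2:2].C[C:8]#[C:4]C#N>>C[C:8]1=[C:4](C#N)[C@@H:1](F)[CH:6]=[CH:7][CH2:2]1`

The two reactions drawn here belong to one class: read from left to right, each is a Diels-Alder reaction with an alkyne as the dienophile.

One thing differs between the two structures: the group on C1, a methyl group in the methyl member and a fluorine atom in the fluoro member. Everything else is shared. In both members the diene is a chain of four carbons, C1, C6, C7 and C2, with double bonds C6-C1 and C2-C7 joined by the single bond C7-C6, and C2 is the bare methylene end. The partner is the same alkyne in both: C8 carries a methyl group, C4 carries a cyano group, and C8-C4 is the triple bond. Two new single bonds form in each reaction: C2-C8 closes at the methylene end of the diene, and C1-C4 closes at the other end. No bond breaks outright. C6-C1 and C2-C7 drop to single bonds, C7-C6 rises to a double bond, and C8-C4 goes from triple to double. The changed group sits directly on a reacting atom, C1, which takes on the new bond to the cyano-bearing carbon. Each product is a six-membered ring of C1, C6, C7, C2, C8 and C4, a cyclohexadiene with its double bonds at C7-C6 and C8-C4. In that ring C2 is a methylene, and C1, next to C4, keeps the changed group.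

Both levels use one set of geometries, optimised at B3LYP-D3(BJ)/def2-SVP; both members' barriers are counted from the separated molecules; a gap is called only where it is larger than 1.0 kcal/mol; the numbers compared are electronic energies in the gas phase.

At B3LYP-D3(BJ)/def2-SVP one finds a barrier of 14.8 kcal/mol for the methyl member and of 17.1 kcal/mol for the fluoro member; the methyl member's is the lower by 2.3 kcal/mol.

At B3LYP-D3(BJ)/def2-TZVP the calculation gives 17.7 kcal/mol for the methyl member and 20.0 kcal/mol for the fluoro member: the two lie 2.3 kcal/mol apart, and the methyl member has the lower barrier.

With the change of level the methyl member's barrier moves by +2.9 kcal/mol and the fluoro member's by +2.9 kcal/mol; the gap, the fluoro member's barrier less the methyl member's, stays at +2.3 kcal/mol: unchanged to the tenth.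

Taking the counted pairs of the class together, 215 pairs of 239 reactions, a barrier's move has a median size of 2.5 kcal/mol, a gap's move one of 0.2 kcal/mol, and eight of ten gaps move by no more than 0.5 kcal/mol; where the gap is called at B3LYP-D3(BJ)/def2-SVP, in 138 pairs, the order holds at B3LYP-D3(BJ)/def2-TZVP in 124, turns in none and is too close to call in 14; this pair is one of those counted.

If a further pair of this class is in question, what the gap is at B3LYP-D3(BJ)/def2-SVP serves as the estimate at B3LYP-D3(BJ)/def2-TZVP, and eight of ten stay within 0.5 kcal/mol of that; against a gap's 0.2 kcal/mol, a barrier's own median move is 2.5 kcal/mol: twice as much or more; the 0.5 kcal/mol comes from the spread of the gaps' moves and says nothing of the error of either level.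

For this pair the gap's move is 0.0 kcal/mol: within the 0.5 kcal/mol that covers eight cases of ten; and the order stands: the lower barrier is the methyl member's at B3LYP-D3(BJ)/def2-SVP and at B3LYP-D3(BJ)/def2-TZVP.

How often such an estimate holds was counted on some computed cases of the class; for further cases it may hold less often.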